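Which bonds are made and broken in the step `Cl[C:6]1=[C:10](c2ccoc2)[O:8][C:2](=[O:3])[C:1]1=[O:4]>>[O+:3]#[C-:2].Cl[C:6]([C:10](c1ccoc1)=[O:8])=[C:1]=[O:4]`, and how does this step stand in its class?

The bonds to break are O8-C2 and C2-C1, and no pair of atoms on the product side is newly bonded. As drawn, from left to right, this step is a loss of carbon monoxide from a furan-2,3-dione to an alpha-oxoketene. The reactant `[O:3]=[C:2]1[O:8][C:10](c2ccoc2)=[C:6](Cl)[C:1]1=[O:4]` is a five-membered ring of four carbons and one oxygen. In it, O8 links C10 to the carbonyl carbon C2, which bears O3, and C2 is joined to a second carbonyl carbon, C1, which bears O4. C1 is bonded to C6, and C6 is double-bonded to C10. C6 carries the chlorine. C10 carries a furan ring, attached through a ring carbon that has no bond to the furan oxygen. C2 and O3 make up the diatomic product `[C-:2]#[O+:3]`, drawn with a triple bond, a formal negative charge on C2 and a formal positive charge on O3. The other product, `[O:4]=[C:1]=[C:6](Cl)[C:10](=[O:8])c1ccoc1`, holds every remaining atom and has no ring but the furan. In it, C1-C6 rises to a double bond, which completes the ketene unit of O4, C1 and C6. O8-C10 rises to a double bond, and C6-C10 drops to a single bond, which makes C10 a ketone carbon between C6 and the furan ring.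

Each reaction energy is taken between the separate, relaxed molecules of the two sides; all energies are electronic energies in the gas phase; one set of geometries, optimised at B3LYP-D3(BJ)/def2-SVP, serves both levels. From B3LYP-D3(BJ)/def2-SVP to B3LYP-D3(BJ)/def2-TZVP this step's reaction energy goes from 28.6 kcal/mol to 22.4 kcal/mol; that is a shift of -6.2 kcal/mol. Among the 350 steps counted for this class, the shift has a median of -6.6 kcal/mol, eight of ten from -7.7 kcal/mol to -6.1 kcal/mol; this step is among those counted and lies inside that span. For a further step in this class, the reaction energy at B3LYP-D3(BJ)/def2-TZVP is estimated as the one at B3LYP-D3(BJ)/def2-SVP less 6.6 kcal/mol, give or take 1.1 kcal/mol, as far as that span reaches from the median; the margin is on the shift between the two levels alone, not on how accurate either level is. Applied to this step, the rule turns 28.6 kcal/mol into 22.0 kcal/mol (less 6.6 kcal/mol), against 22.4 kcal/mol at B3LYP-D3(BJ)/def2-TZVP; the difference, 0.4 kcal/mol, is inside the margin.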